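The problem: for the step `[H]/N=[C:7](/[NH:5][CH:6]=O)[CH3:8]>>O=[CH:6][CH3:8].N=[C:7]=[NH:5]`, how high is the barrier, and what is the reaction energy? The answer is wanted in the following convention.

Bond orders (Wiberg, IAO basis) and IAO charges are ours, at B3LYP-D3(BJ)/def2-SVP on the geometries of the data set of Grambow, Pattanaik and Green, as is any energy named at that level. The saddle point and the energies at ωB97X-D3/def2-TZVP are that set's own: enthalpies in the gas phase, each side as the set optimised it, the molecules of a side together as one complex. The set checked that the motion of the imaginary mode fits the bonds that change, and it reports no path followed down from the saddle point.

Which bonds change? In the reactant the methyl carbon C8 is bonded to the amidine carbon C7, and C7 carries N5, which in turn carries the formyl carbon C6. In the products C8 is bonded to C6, giving `[CH3:8][CH:6]=O`, while C7 and N5 remain joined in `N=[C:7]=[NH:5]`. So C8-C6 forms, C8-C7 breaks and N5-C6 breaks.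

What kind of transition state is this? The reacting atoms C7, N5, C6 and C8 make a ring of four atoms, and the group that changes partners is a saturated carbon, with no hydrogen transfer involved.

How high should the barrier be? The forecaster reasoned that a saturated carbon between two centres would overlap poorly with both. It reasoned that a four-membered arrangement would be electronically unfavourable, so a very high barrier was expected. The calculation gives a 95.5 kcal/mol barrier above the reactant. On the barrier: the blind forecast of 72.0 kcal/mol for the barrier lies 23.5 kcal/mol under the calculated value.

Where does the methyl carbon stand at the saddle point? The forecaster pictured C8 roughly between its two partners, and it expected the new bond to be stretched well beyond a normal single bond. The calculation gives C8-C6 measuring 1.87 Å at the transition state and C8-C7 measuring 2.14 Å. On the forming bond: the forecast of 2.15 Å for C8-C6 is 0.28 Å longer than the calculated value.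

How far has the bond to nitrogen given way? The forecaster thought that C6 would need to accept the methyl group before nitrogen departs, so it expected this bond to be strongly stretched but not gone. The calculation gives N5-C6 measuring 1.37 Å in the reactant and N5-C6 measuring 1.54 Å at the transition state. On this bond: the forecast of 1.85 Å for N5-C6 is 0.31 Å longer than the calculated value. In bond orders, N5-C6 has made 37% of its change in bond order, and C8-C6 is further along than N5-C6 at the transition state.

What does the product side cost? The calculation gives a reaction energy that comes to 23.7 kcal/mol. For the way back it gives a reverse barrier of 71.8 kcal/mol above the products' complex.

Answer: a barrier of 95.5 kcal/mol above the reactant at ωB97X-D3/def2-TZVP; a reaction energy of 23.7 kcal/mol at ωB97X-D3/def2-TZVP.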